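`C1CC1[N+:8](=[CH2:4])[O-:7].C[C:3]([N+](=O)[O-])=[CH2:1]`

Start with the ring of five atoms in which the bonds change at the saddle point: C4, N8, O7, C3 and C1. The shape of that saddle point is exo. These atoms come from two molecules, and the reaction as drawn runs `C1CC1[N+:8](=[CH2:4])[O-:7].C[C:3]([N+](=O)[O-])=[CH2:1]>>C[C@:3]1([N+](=O)[O-])[O:7][N:8](C2CC2)[CH2:4][CH2:1]1`. As drawn, from left to right, this step is a 1,3-dipolar cycloaddition of a nitrone to an alkene.

What do you have on the left? The nitrone is `[CH2:4]=[N+:8]([O-:7])C1CC1`. Read its three reacting atoms in a row. C4 is a methylene end with two hydrogens, joined by a double bond to N8. N8 carries the formal positive charge and is bonded to O7, which carries the formal negative charge. What else sits on these atoms? N8 bears a cyclopropyl group, attached through one carbon of its three-membered ring. C4 bears hydrogens alone, and O7 bears nothing further.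

And the partner? The alkene is `[CH2:1]=[C:3](C)[N+](=O)[O-]`. Its double bond joins C1, again a methylene end with two hydrogens, to C3. C3 is the substituted end. It bears a methyl group and a nitro group, so both of these groups sit directly on a reacting atom.

Which bonds form? There are two. C4-C1 forms between the two methylene ends, and O7-C3 forms between the oxygen of the nitrone and the substituted carbon of the alkene. What happens to the double bonds? C4-N8 drops to a single bond, and C1-C3 drops to a single bond. Does anything break as drawn? Nothing does: N8-O7 stands on both sides of the arrow.

Now look at the right-hand side. The product is `C[C@@:3]1([N+](=O)[O-])[CH2:1][CH2:4][N:8](C2CC2)[O:7]1`. Walk round its ring: from C3 to O7, on to N8, then C4, then C1, and back to C3. The formal charges of the nitrone are gone, and N8 is now a neutral nitrogen with three bonds, to O7, to C4 and to the cyclopropyl group. C4 and C1 are two methylene groups bonded to each other. What has become of C3? It now holds four different neighbours: the methyl group, the nitro group, O7 and C1. The product is drawn with a defined configuration at that carbon. The cyclopropyl group stays on N8, and the methyl and nitro groups stay on C3.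

Counted from the complex of the two partners, the energies are electronic, at B3LYP-D3(BJ)/def2-SVP in the gas phase; how far a bond has come is measured by the share made of its change in Wiberg bond order from end to end of the path. 10.8 kcal/mol is the barrier, -22.0 kcal/mol the reaction energy. The saddle point in numbers: C4-C1 2.00 Å (bond order 0.49) and O7-C3 2.33 Å (bond order 0.23). 35%: so far, on the mean, the two forming bonds have come at the saddle point; over 415 steps of the class, computed alike, the median is 39%, and the middle eight tenths run from 30% to 42%: this step lies inside that span. Up to a reaction energy of -20.9 kcal/mol, their median, these steps make up the more downhill half, with saddle points at a median of 37%; the other half at 41%: in this class the bonds have come less far at the saddle points of the more downhill steps; this step is of the more downhill half. Beside two other classes computed alike, from the most downhill on, each with its median reaction energy and the median of how far the bonds have come at its saddle points: 222 steps of the kind a diimide reduction of an alkene: -71.4 kcal/mol, 21%; this step's own class, 415 steps: -20.9 kcal/mol, 39%; 284 steps of the kind a four-electron ring opening of a 1-azetine: -6.2 kcal/mol, 46%. Within 9 points of the median of this step's class: there lie eight of ten or more of its steps, and so much a next step of the class has to allow for; less far the more downhill that next step is.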